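The reactant in `O=C(C(F)(F)F)[C:9]([CH:8]=[CH2:1])=[N+:3]=[N-:7]>>O=C(C(F)(F)F)[C:9]1=[CH:8][CH2:1][N:7]=[N:3]1` carries three groups on C9: a carbonyl group that bears a trifluoromethyl group, a vinyl group made up of C8 and C1, and the diazo unit of N3 and N7. The step drawn here, read from left to right, is a 1,5-electrocyclisation of a vinyldiazo compound to a 3H-pyrazole. The diazo unit is drawn with a formal positive charge on N3 and a formal negative charge on the terminal N7, while C1 is a methylene end, doubly bonded to C8, which bears one hydrogen. The product is a neutral five-membered ring with three carbons and two adjacent nitrogens. Its atoms run C9, C8, C1, N7, N3 and back to C9. One bond forms, C1-N7, and it closes the ring by joining the methylene end to the terminal nitrogen. No bond breaks. C1-C8 and N3-C9 each drop to a single bond, and C8-C9 rises to a double bond. The formal charges on N3 and N7 are absent from the product. At the new bond, C1 carries two hydrogens and N7 carries none; N3, the other nitrogen of the ring, also bears no hydrogen. The carbonyl group stands on C9, the ring carbon bonded to N3. The geometries come from B3LYP-D3(BJ)/def2-SVP and stay the same at both levels; a reaction energy is the difference between the reactant and the product, each at its lowest located minimum; all energies are electronic energies in the gas phase. This step's reaction energy is -1.0 kcal/mol at M06-2X/def2-TZVP and -5.2 kcal/mol at ωB97M-V/def2-TZVP: the reaction energy shifts by -4.2 kcal/mol. Among the 97 steps counted for this class, the shift has a median of -3.8 kcal/mol, eight of ten from -4.5 kcal/mol to -3.5 kcal/mol; among those counted, this step lies inside that span. For a further step in this class, its reaction energy at M06-2X/def2-TZVP less 3.8 kcal/mol stands for the one at ωB97M-V/def2-TZVP, usually to within 0.7 kcal/mol (how far the span above reaches from its median); what the margin covers is the shift's spread among the counted steps, not the error of either level. This step by the rule: -1.0 kcal/mol less 3.8 kcal/mol comes to -4.8 kcal/mol, where ωB97M-V/def2-TZVP gives -5.2 kcal/mol, a gap of 0.4 kcal/mol, inside the margin.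

How often such an estimate holds was counted on some computed cases of the class; for further cases it may hold less often.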